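In `CC=[C:9]=[O:5].CC(C)(C)[CH:2]=[C:7]=O>>C/C=[C:9]1/[O:5][C:7](=O)[C@@H:2]1C(C)(C)C` you have to make two bonds, C2-C9 and C7-O5. Now read the drawing for the rest. C2-C7 drops to a single bond, and C9-O5 drops to a single bond. Which atoms end up in the ring of `C/C=[C:9]1/[O:5][C:7](=O)[C@@H:2]1C(C)(C)C`? C2, C7, O5 and C9, so the product holds a four-membered ring. C2 carries the tert-butyl group, C7 keeps its own oxygen as a carbonyl group, and C9 stays double-bonded to the carbon that bears the methyl group. As drawn, from left to right, this step is a [2+2] cycloaddition of two ketenes to a 4-alkylidene beta-lactone (the diketene type).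

Where was the saddle point found? The saddle point and the minima on both sides were optimised at B3LYP-D3(BJ)/def2-SVP, and every other level you meet today is a single point on those geometries. That leaves you three open questions. How high does the saddle point stand above the two ketenes? How much energy separates the ketenes from the product? And how far does each number differ from one level to the next?

Before any number, one convention: unless something else is named, an energy here is an electronic energy at B3LYP-D3(BJ)/def2-SVP in the gas phase, and a barrier is counted from the separated molecules. Take the height of the saddle point to begin with. The barrier in electronic energy above the separated molecules in the gas phase, always with the saddle point and the minima on both sides as optimised at B3LYP-D3(BJ)/def2-SVP, comes to 18.0 kcal/mol at B3LYP-D3(BJ)/def2-SVP, 25.6 kcal/mol at B3LYP/def2-SVP, 22.3 kcal/mol at M06-2X/def2-TZVP, 14.8 kcal/mol at PBE0-D3(BJ)/def2-SVP, 17.3 kcal/mol at PBE0-D3(BJ)/def2-TZVP and 19.4 kcal/mol at ωB97X-D/def2-SVP.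

Now turn to the two ends of the step, the ketenes on one side and the product on the other. Your reference here is a reaction energy in electronic energy between the separate, relaxed molecules of the two sides at B3LYP-D3(BJ)/def2-SVP in the gas phase that comes to -32.4 kcal/mol. Beside it you have a reaction energy in electronic energy between the separate, relaxed molecules of the two sides at B3LYP/def2-SVP//B3LYP-D3(BJ)/def2-SVP in the gas phase that comes to -25.9 kcal/mol. The calculation also offers a reaction energy in electronic energy between the separate, relaxed molecules of the two sides at M06-2X/def2-TZVP//B3LYP-D3(BJ)/def2-SVP in the gas phase that comes to -30.6 kcal/mol. Next comes a reaction energy in electronic energy between the separate, relaxed molecules of the two sides at PBE0-D3(BJ)/def2-SVP//B3LYP-D3(BJ)/def2-SVP in the gas phase that comes to -39.9 kcal/mol. Then you have a reaction energy in electronic energy between the separate, relaxed molecules of the two sides at PBE0-D3(BJ)/def2-TZVP//B3LYP-D3(BJ)/def2-SVP in the gas phase that comes to -34.6 kcal/mol. Finally, there is a reaction energy in electronic energy between the separate, relaxed molecules of the two sides at ωB97X-D/def2-SVP//B3LYP-D3(BJ)/def2-SVP in the gas phase that comes to -38.0 kcal/mol.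

What does each change of level do to the barrier? Take the levels one at a time, in the same order as before. Going from B3LYP-D3(BJ)/def2-SVP to B3LYP/def2-SVP//B3LYP-D3(BJ)/def2-SVP, in electronic energy in the gas phase, raises the barrier, counted from the separated molecules, by 7.6 kcal/mol. Next, going from B3LYP-D3(BJ)/def2-SVP to M06-2X/def2-TZVP//B3LYP-D3(BJ)/def2-SVP, in electronic energy in the gas phase, raises the barrier, counted from the separated molecules, by 4.3 kcal/mol. On the same geometries, going from B3LYP-D3(BJ)/def2-SVP to PBE0-D3(BJ)/def2-SVP//B3LYP-D3(BJ)/def2-SVP, in electronic energy in the gas phase, lowers the barrier, counted from the separated molecules, by 3.2 kcal/mol. Then going from B3LYP-D3(BJ)/def2-SVP to PBE0-D3(BJ)/def2-TZVP//B3LYP-D3(BJ)/def2-SVP, in electronic energy in the gas phase, moves the barrier, counted from the separated molecules, by 0.8 kcal/mol, which counts as about the same. And finally, going from B3LYP-D3(BJ)/def2-SVP to ωB97X-D/def2-SVP//B3LYP-D3(BJ)/def2-SVP, in electronic energy in the gas phase, raises the barrier, counted from the separated molecules, by 1.3 kcal/mol.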